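How far along its path does the saddle point of this step lie, and where does that stand among the steps of its class?

At the reactant end of the path, before any bond has started to change, there is a single molecule, and the whole step as drawn is `C[C:8]1=[CH:6][CH:1]=[C:7](c2ccc(Br)cc2)[CH2:10][S:9](=O)(=O)[CH2:3]1>>C[C:8](/[CH:6]=[CH:1]\[C:7](c1ccc(Br)cc1)=[CH2:10])=[CH2:3].O=[S:9]=O`. As drawn, from left to right, this step is a cheletropic loss of sulfur dioxide from a 2,7-dihydrothiepine 1,1-dioxide to a hexa-1,3,5-triene whose middle double bond is cis along the chain.

The reactant is a seven-membered ring of six carbons and one sulfur, running S9, C3, C8, C6, C1, C7, C10 and back to S9. S9 carries two oxygens, each drawn with a double bond, and it is bonded to two methylene carbons, C3 and C10. The ring holds two carbon-carbon double bonds, one between C8 and C6 and the other between C1 and C7, joined by the single bond C1-C6.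

The methylene carbons C3 and C10 bear nothing but hydrogens. The substituents stand one atom away from them: C8, next to C3, bears a methyl group, and C7, next to C10, bears a para-bromophenyl group. C6 and C1 each bear one hydrogen.

Two bonds break in this step, C10-S9 and C3-S9, and both belong to S9. No bond is drawn as forming between atoms that were unbonded. S9 leaves with its two oxygens as sulfur dioxide, `O=S=O`. The carbons that remain make an open chain, `[CH2:3]=[C:8](C)/[CH:6]=[CH:1]\[C:7](=[CH2:10])c1ccc(Br)cc1`, which runs from C3 through C8, C6, C1 and C7 to C10.

Along that chain the double bonds move. C10-C7 rises to a double bond, C1-C6 rises to a double bond, and C8-C3 rises to a double bond. C7-C1 drops to a single bond, and C6-C8 drops to a single bond. The two ends of the chain are the methylene groups at C3 and C10, C8 keeps its methyl group, C7 keeps its para-bromophenyl group, and the double bond between C6 and C1 stands in the middle of the chain.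

What remains to ask is how far C10-S9 and C3-S9 have come at the saddle point.

Energies are electronic, at B3LYP-D3(BJ)/def2-SVP in the gas phase, counted from the minimum at the reactant end of the path; how far a bond has come means the share made of its change in Wiberg bond order between the path's two ends. The barrier comes to 23.2 kcal/mol, the reaction energy to +13.7 kcal/mol. At the saddle point C10-S9 measures 2.19 Å (bond order 0.39) and C3-S9 measures 2.55 Å (bond order 0.18). At the saddle point the two breaking bonds have come 63% of their way on the mean; its class, 106 steps computed alike, has a median of 64%, with eight of ten from 59% to 67%: this step lies inside that span. Halved at the median of their reaction energies, +12.3 kcal/mol, these steps show a median of 63% at the saddle points of the less uphill half and of 65% in the other half: 2 points apart, the less uphill half the less far along, but step by step the tie is weak (a correlation of +0.47 between reaction energy and progress; under +0.50): in this class the two halves do not part clearly; this step is of the more uphill half. Three classes, computed alike and ordered by their median reaction energies, each with that median and, behind it, the median of how far the bonds have come at its saddle points: a hydride shift from boron to carbon in the Lewis adduct of a borane and a carbonyl compound, 238 steps: -37.7 kcal/mol, 9%; a propargyl Claisen-type [3,3]-sigmatropic rearrangement to an allene, 206 steps: -23.6 kcal/mol, 39%; this step's class, 106 steps: +12.3 kcal/mol, 64%. A next step of this step's class has 5 points to allow for around the class's median: eight of ten or more of its steps keep within that. With the geometries unchanged, a better level, ωB97M-V/def2-TZVP, gives this step a barrier of 39.7 kcal/mol and a reaction energy of +22.9 kcal/mol. At ωB97M-V/def2-TZVP the median reaction energy for this step's class would be about +22 kcal/mol in place of +12.3 kcal/mol.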